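I start with the drawing: `C1CC1[N+:1](=[CH2:8])[O-:5].C/[N:7]=[CH:9]/CC(F)F>>C[N:7]1[CH2:8][N:1](C2CC2)[O:5][C@H:9]1CC(F)F`. N1 carries the cyclopropyl group, the positive charge, the negatively charged O5 and the methylene end C8. N7 carries a methyl group. C9 carries one hydrogen and a difluoroethyl chain. Partner A is `[CH2:8]=[N+:1]([O-:5])C1CC1`, which bears N1, O5 and C8, and partner B is `C/[N:7]=[CH:9]/CC(F)F`, which bears N7 and C9. As drawn, from left to right, this step is a 1,3-dipolar cycloaddition of a nitrone to an imine.

What has to change? C8-N7 forms. O5-C9 forms. C8-N1 drops to a single bond. N7-C9 drops to a single bond. In the product, N1, O5, C9, N7 and C8 make up a ring of five atoms. The cyclopropyl group stays on N1, the methyl group stays on N7, and the difluoroethyl chain stays on C9.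

I keep two questions open. How long are the two new bonds at the saddle point? Does one of them come further than the other?

I go to the optimised structure, which has C8-N7 at 2.02 Å and O5-C9 at 1.99 Å at the transition state. The reacting atoms form a ring of five atoms there, in the exo arrangement. Now the bond orders. Charges are IAO charges and bond orders are Wiberg bond orders in the IAO basis, at B3LYP-D3(BJ)/def2-SVP. The bond order of C8-N7 at the transition state, 0.44, and that of O5-C9, 0.42, are about the same. C8-N7 has made 45% of its change in bond order at the transition state, and O5-C9 has made 44% of its change in bond order. That settles my second question: C8-N7 and O5-C9 are about equally far along at the transition state.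

What about the bonds already present? I find a C8-N1 bond order of 1.38 at the transition state, an N7-C9 bond order of 1.45 and an N1-O5 bond order of 1.13. Where does this point lie between the two ends? The saddle point is central, and the path has a single stage.

Now the height. Here the level is ωB97M-V/def2-TZVP//B3LYP-D3(BJ)/def2-SVP in the gas phase, energies are told in electronic energy and a barrier is measured from the complex of the two partners, save where something else is named. The calculation gives a 20.1 kcal/mol barrier in electronic energy above the complex of the two partners at ωB97M-V/def2-TZVP//B3LYP-D3(BJ)/def2-SVP in the gas phase.

What does it cost to bend each partner into shape, and what comes back once they touch? The 23.7 kcal/mol of electronic energy to distort partner A, the 13.3 kcal/mol of electronic energy to distort partner B and the electronic interaction energy of -24.8 kcal/mol between them add up to the barrier of 12.2 kcal/mol in electronic energy above the separated molecules at B3LYP-D3(BJ)/def2-SVP in the gas phase. Which partner pays for it? The electronic distortion energy of partner B at B3LYP-D3(BJ)/def2-SVP in the gas phase, 13.3 kcal/mol, is smaller than that of partner A, 23.7 kcal/mol.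

Which pairing of frontier orbitals lies closer? The gap from the HOMO of partner A to the LUMO of partner B at B3LYP-D3(BJ)/def2-SVP, 5.6 eV, is smaller than the gap from the HOMO of partner B to the LUMO of partner A at B3LYP-D3(BJ)/def2-SVP, 6.3 eV. Next I check the atoms at the ends of the new bonds. On partner A, I set C8 with a charge of -0.26 e at the reactant end of the path beside C8 with a charge of -0.11 e at the transition state. On partner B, I set N7 with a charge of -0.28 e at the reactant end of the path beside N7 with a charge of -0.33 e at the transition state.

Where does the step end? The product is `CN1CN(C2CC2)O[C@H]1CC(F)F`, and for this end point I have a reaction energy of -19.5 kcal/mol in electronic energy between the minima at the two ends of the path at ωB97M-V/def2-TZVP//B3LYP-D3(BJ)/def2-SVP in the gas phase.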